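The oxazol-2-yl member is drawn as `O=[C:4]1[O:7][CH2:6][C@@H:8]1c1ncco1>>O=[C:4]=[O:7].c1coc([CH:8]=[CH2:6])n1`, the trifluoromethoxy member as `O=[C:4]1[O:7][CH2:6][C@H:8]1OC(F)(F)F>>O=[C:4]=[O:7].FC(F)(F)O[CH:8]=[CH2:6]`. Taken from left to right as drawn, the one reaction is a loss of carbon dioxide from a beta-lactone ([2+2] cycloreversion to an alkene) and so is the other.

The two structures differ in one group: the oxazol-2-yl member carries an oxazol-2-yl ring where the trifluoromethoxy member carries a trifluoromethoxy group. Each left-hand side is one molecule built on a four-membered lactone ring. The ring atoms are the carbonyl carbon C4, the oxygen O7, the methylene carbon C6 and the methine carbon C8, with C8 bonded back to C4. Each right-hand side is two molecules: carbon dioxide, which holds C4 and O7, and an alkene, which holds C6 and C8. C8-C4 and C6-O7 are gone, and with them the ring. In their place the right-hand side has two double bonds that the left-hand side lacks: C8-C6 rises to a double bond in the alkene, and O7-C4 rises to a double bond in carbon dioxide. The changed group stands on C8 on both sides, directly on an atom whose bonds change. In the oxazol-2-yl member, C8 bears the ring carbon lying between the nitrogen and the oxygen of the oxazole; in the trifluoromethoxy member, it bears the oxygen of the trifluoromethoxy group.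

The reaction energies compared are electronic ones, from the single level B3LYP-D3(BJ)/def2-SVP; the structures of reactants and products were optimised once, in the gas phase, and both media use them; for both members the reaction energy is taken between the separate, relaxed molecules of the two sides, right-hand side less left-hand side; a difference of 1.0 kcal/mol or less is too close to call; above that, the lower reaction energy is the more negative or less positive one. For the reaction energy in the gas phase the calculation returns -15.5 kcal/mol for the oxazol-2-yl member and -16.7 kcal/mol for the trifluoromethoxy member: the trifluoromethoxy member is lower in reaction energy by 1.2 kcal/mol. In a conductor-like polarizable continuum model of acetonitrile, -13.3 kcal/mol is computed as the reaction energy of the oxazol-2-yl member, -13.5 kcal/mol as that of the trifluoromethoxy member; with a difference of 0.2 kcal/mol no lower member is named. On paper, the trifluoromethoxy member's reaction forwards and the oxazol-2-yl member's backwards add up to an exchange, whose energy is the trifluoromethoxy member's reaction energy less the oxazol-2-yl member's. As the medium changes, the oxazol-2-yl member's reaction energy shifts by +2.2 kcal/mol, the trifluoromethoxy member's by +3.2 kcal/mol; the difference between the two changes by 1.0 kcal/mol, from -1.2 kcal/mol to -0.2 kcal/mol. For 196 pairs from 106 reactions of the class, a pair's difference changes by a median of 0.6 kcal/mol, against 2.7 kcal/mol for a reaction energy alone, both as sizes; in eight pairs out of ten the change is 1.0 kcal/mol or less; ranking is possible in the gas phase for 140 pairs: in the conductor-like model of acetonitrile the ranking comes out the same in 120, opposite in none, too close to call in 20; that count includes this pair. If a further pair from the class is to be judged, carry the difference in the gas phase over unchanged; eight times out of ten the difference in the conductor-like model of acetonitrile lies within 1.0 kcal/mol of that; in 120 of the 140 ranked pairs the lower member stays the same; single reaction energies are shifted at least twice as much, 2.7 kcal/mol against 0.6 kcal/mol in the median; whether the continuum model is right in itself, these counts do not say. This pair's own difference changes by 1.0 kcal/mol between the two settings, within the rule's 1.0 kcal/mol; the ranking that can be given in the gas phase, with the trifluoromethoxy member lower, is too close to call in the conductor-like model of acetonitrile.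

How often such an estimate holds was counted on some computed cases of the class; for further cases it may hold less often.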